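Problem. Consider the step `C[O:9][C:6](=O)[O:5][CH2:1][C:4]#[N:7]>>C[O:9][C:4]1=[N:7][CH2:1]1.O=[C:6]=[O:5]`, in which one molecule gives two. How high is the barrier of this step, and what is its reaction energy? The convention for the answer: unless something else is named, an energy here is an electronic energy at B3LYP-D3/TZVP in the gas phase, and a barrier is counted from the reactant as the data set optimised it on its own. Bond orders and charges are ours, at B3LYP-D3(BJ)/def2-SVP on the geometries of the RGD1 data set; the energies are that set's own, at B3LYP-D3/TZVP; the set assigned the saddle point to this reaction with a trained classifier, and it reports no path followed from it at a DFT level.

Solution. What has to be known at the beginning is which bonds change, and that can be read off the drawn structures. In the reactant `C[O:9][C:6](=O)[O:5][CH2:1][C:4]#[N:7]` the carbonyl carbon C6 bears the methoxy oxygen O9 and the ester oxygen O5. O5 is bonded to the methylene carbon C1, and C1 is bonded to the carbon C4 of the cyano group. In the products, carbon dioxide stands beside a ring of three atoms made of C1, C4 and N7, with the methoxy group on C4. Four bonds are therefore made or lost: C1-N7 forms, O9-C4 forms, C1-O5 breaks and C6-O9 breaks. The reacting atoms C1, O5, C6, O9, C4 and N7 make up a ring of six at the transition state.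

What would a solver expect of such a step who has nothing but the structures? The forecaster reasoned that the loss of carbon dioxide should help, but that the small unsaturated ring would be costly to build. It thought that the cyano group would have to bend severely so that both of its atoms could take new partners. The forecaster judged that four bonds reorganising at once should make the barrier very large. It expected the cleavage between C1 and O5 to be far stretched at the saddle point. The forecaster pictured the attack of O9 on C4 as the bond that should drive the rest, and it expected that contact to be somewhat the shorter of the two.

What does the geometry at the saddle point look like? The calculation gives lengths of 2.28 Å for C1-N7 and 1.56 Å for O9-C4 and 1.97 Å for C1-O5 and 1.81 Å for C6-O9 at the transition state. On the breaking bond at the methylene carbon: the forecast of 2.05 Å for C1-O5 is 0.08 Å longer than the calculated value and counts as a hit. On the new bond of the methoxy oxygen: the forecast of 1.88 Å for O9-C4 is 0.32 Å longer than the calculated value.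

A distance alone does not tell how much of a bond is there, so a second scale is needed: the bond orders are of Wiberg's kind, in the IAO basis and the charges are IAO charges, at B3LYP-D3(BJ)/def2-SVP on the data set's geometries. For the two forming bonds, the bond order of C1-N7 at the transition state, 0.36, is smaller than that of O9-C4, 0.64. For the two breaking bonds, the bond order of C1-O5 at the transition state, 0.35, is smaller than that of C6-O9, 0.41. How far has each come between reactant and product? On the forming pair: C1-N7 has made 37% of its change in bond order at the transition state, and O9-C4 has made 55% of its change in bond order. On the breaking pair: C1-O5 has made 63% of its change in bond order, and C6-O9 has made 62% of its change in bond order. Where does that place the ring closure among the others? At the transition state, O9-C4 is further along than C1-N7, and at the transition state, C1-N7 is less advanced than C1-O5. Over the whole set, the four forming and breaking bonds have made 54% of their change in bond order on average at the transition state, and the saddle point is central.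

Now the height, which no reading of structures can supply. The calculation gives a barrier of 75.6 kcal/mol in electronic energy at B3LYP-D3/TZVP in the gas phase (above the reactant as the data set optimised it on its own). On this height: the blind forecast of 62.0 kcal/mol for the barrier in electronic energy at B3LYP-D3/TZVP in the gas phase (above the reactant as the data set optimised it on its own) lies 13.6 kcal/mol under the calculated value.

What remains is the balance between the two sides. The calculation gives a reaction energy in electronic energy at B3LYP-D3/TZVP in the gas phase (between the molecules of the two sides, each as the data set optimised it on its own) that comes to 25.1 kcal/mol. For the way back, from azirine and carbon dioxide, it gives a 50.5 kcal/mol reverse barrier in electronic energy at B3LYP-D3/TZVP in the gas phase (above the separate products, each as the data set optimised it on its own).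

Answer: a barrier of 75.6 kcal/mol in electronic energy at B3LYP-D3/TZVP in the gas phase (above the reactant as the data set optimised it on its own); a reaction energy of 25.1 kcal/mol in electronic energy at B3LYP-D3/TZVP in the gas phase (between the molecules of the two sides, each as the data set optimised it on its own).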